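Let us start where the path starts, at the reactant end, with every bond still as drawn. The molecule is `C/[CH:9]=[C:5](\N)[C:6](=O)[C@H:8](C)N`. Find the carbonyl carbon, C6. On one side it carries C8, the carbon that holds a methyl group and an amino group. On the other side it is joined to C5, which bears the second amino group and is double-bonded to C9, the alkene carbon with a methyl group on it.

Now look at the product, `C[C@H:9]([C:5](N)=[C:6]=O)[C@H:8](C)N`. What is different? C8 is no longer attached to C6. It is attached to C9. So C8-C6 breaks and C8-C9 forms. The drawn structures show two further changes. C5-C9 drops to a single bond, and C6-C5 rises to a double bond, which leaves C6 doubly bonded to oxygen on one side and to C5 on the other. The whole event is `C/[CH:9]=[C:5](\N)[C:6](=O)[C@H:8](C)N>>C[C@H:9]([C:5](N)=[C:6]=O)[C@H:8](C)N`, a shift of C8 from one end of a three-carbon chain to the other. At the transition state the reacting atoms C8, C6, C5 and C9 form a ring of four atoms.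

That leaves you with questions the drawing cannot answer. How high is the climb? Where along the path does the top lie? How far has each of the two bonds to C8 come when the top is reached?

Two conventions, and then we walk. On the bonds, bond orders are Wiberg bond orders in the IAO basis. On the energies, the level is B3LYP-D3(BJ)/def2-SVP in the gas phase and the energies are given in electronic energy, unless something else is named; a barrier is counted from the minimum at the reactant end of the path.

Our opening stop lies on the climb, and the things to watch are the two distances from C8, one to C6 and one to C9: at 24% of the stretch of the path in which the bonds change the electronic energy at B3LYP-D3(BJ)/def2-SVP in the gas phase is 66.7 kcal/mol above the minimum at the reactant end of the path, with C8-C9 at 2.52 Å (bond order 0.05), C8-C6 at 2.04 Å (0.64).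

Where is the top? In the calculation, the transition state comes at 43% of the stretch of the path in which the bonds change. Keep your eye on the same two distances there: at 43% of the stretch of the path in which the bonds change the electronic energy at B3LYP-D3(BJ)/def2-SVP in the gas phase is 80.2 kcal/mol above the minimum at the reactant end of the path, with C8-C9 at 2.41 Å (bond order 0.33), C8-C6 at 2.33 Å (0.30). Is that a reactant-like or a product-like saddle point? By the computed bond orders, judged by how far the bond changes have come, the transition state is central. And which of the two bonds to C8 has come further there? The computed answer is that at the transition state, C8-C9 is less advanced than C8-C6. You can also ask where each bond passes the midpoint of its own change: C8-C6 reaches half of its change at 34% of the stretch of the path in which the bonds change, and C8-C9 reaches half of its change at 52% of that stretch. Does the path pause anywhere between the two ends? As computed, the path has a single stage.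

How high is the climb, then? The path's own answer is an 80.2 kcal/mol barrier in electronic energy above the minimum at the reactant end of the path at B3LYP-D3(BJ)/def2-SVP in the gas phase. Energies recomputed on the same geometries give an 88.0 kcal/mol barrier in electronic energy above the minimum at the reactant end of the path at ωB97M-V/def2-TZVP//B3LYP-D3(BJ)/def2-SVP in the gas phase.

Now go down the far side, close to the product end. Look once more at C8 and its two partners, C9 and C6: at 98% of the stretch of the path in which the bonds change the electronic energy at B3LYP-D3(BJ)/def2-SVP in the gas phase is 45.0 kcal/mol above the minimum at the reactant end of the path, with C8-C9 at 1.79 Å (bond order 0.87), C8-C6 at 2.71 Å (0.01).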